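Where between reactant and product does the saddle point of this step sit? Let us put the reaction on the board: `c1c[cH:4][n:3][n:2][cH:7]1.CC(C)[C:6]#[CH:8]>>CC(C)[c:6]1[cH:4]cc[cH:7][cH:8]1.[N:2]#[N:3]`. As drawn, from left to right, this step is a Diels-Alder reaction of a triazine or pyridazine with an alkyne in which dinitrogen leaves in the same kinetic step. From the saddle point the path followed at this level leads down to the aromatic ring and dinitrogen and passes the bicyclic adduct's geometry without stopping at a minimum. To keep the two molecules apart, we use names: partner A is `c1c[cH:4][n:3][n:2][cH:7]1`, which bears N2, N3, C4 and C7, and partner B is `[CH:8]#[C:6]C(C)C`, which bears C6 and C8.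

Now we read the drawing. Partner A is a six-membered ring in which N2 and N3 are neighbours, with C7 joined to N2 and C4 joined to N3. Partner B carries the isopropyl group on C6, while C8 bears a hydrogen. Two bonds form, C7-C8 and C4-C6. Two bonds break, C7-N2 and N3-C4, and N2 and N3 leave as dinitrogen. That gives us our questions. Does the alkyne carbon with the isopropyl group bind at the same pace as the one with the hydrogen? Do the two ring bonds go at the same moment? How far has each of the four come at the top of the climb? Which partner gives electrons?

Let us stand at the saddle point. The optimised structure has 2.11 Å for C7-C8 and 2.21 Å for C4-C6 and 1.39 Å for C7-N2 and 1.38 Å for N3-C4 at the transition state. We set beside these C7-N2 at 1.33 Å at the reactant end of the path and N3-C4 at 1.33 Å. Now for how far each bond has come, and here charges are IAO charges and bond orders are Wiberg bond orders in the IAO basis, at B3LYP-D3(BJ)/def2-SVP. Of the new bonds, C7-C8 has covered 28% of the way to its product bond order at the transition state, and C4-C6 has covered 24% of the way to its product bond order. Of the ring bonds that must go, C7-N2 has covered 18% of the way to its product bond order, and N3-C4 has covered 16% of the way to its product bond order. As for the sequence, along the path C7-C8 changes before C7-N2, and along the path C7-N2 and N3-C4 change together. Now we can place the saddle point: the four forming and breaking bonds have made 21% of their change in bond order on average at the transition state, and the saddle point is early. What shape does the whole path take? The path runs in two stages through a single transition state, with no minimum between them.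

Next comes the flow of electrons between the molecules. Which way does it go? Partner B has given up 0.05 e of charge at the transition state, and partner A has taken up 0.05 e of charge at the transition state. And the frontier orbitals? The gap from the HOMO of partner A to the LUMO of partner B at B3LYP-D3(BJ)/def2-SVP, 7.4 eV, is larger than the gap from the HOMO of partner B to the LUMO of partner A at B3LYP-D3(BJ)/def2-SVP, 5.7 eV.

Only now do we turn to energy. What follows is electronic energy at ωB97M-V/def2-TZVP on geometries from B3LYP-D3(BJ)/def2-SVP in the gas phase wherever nothing else is named, with each barrier counted from the separated molecules. The calculation finds a barrier of 29.5 kcal/mol at ωB97M-V/def2-TZVP//B3LYP-D3(BJ)/def2-SVP in the gas phase, in electronic energy, above the separated molecules. What does it take to bend each partner into shape? The 25.7 kcal/mol of electronic energy to distort partner A, the 14.7 kcal/mol of electronic energy to distort partner B and the electronic interaction energy of -14.3 kcal/mol between them add up to the barrier of 26.1 kcal/mol in electronic energy above the separated molecules at B3LYP-D3(BJ)/def2-SVP in the gas phase. And where does the step end? Computed, it comes to a reaction energy of -99.6 kcal/mol at ωB97M-V/def2-TZVP//B3LYP-D3(BJ)/def2-SVP in the gas phase, in electronic energy, between the separate, relaxed molecules of the two sides.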